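`CC[C:1]#[N+:5][CH2-:7].C1CC1[CH:6]=[CH2:4]>>CC[C:1]1=[N:5][CH2:7][C@@H:6](C2CC2)[CH2:4]1`

`CC[C:1]#[N+:5][CH2-:7].C[Se][CH:6]=[CH2:4]>>CC[C:1]1=[N:5][CH2:7][C@H:6]([Se]C)[CH2:4]1`

Taken from left to right as drawn, each of the two reactions is a 1,3-dipolar cycloaddition of a nitrile ylide to an alkene.

Both reactions start from the same nitrile ylide, `CC[C:1]#[N+:5][CH2-:7]`, in which the ethyl-bearing carbon C1 is triply bonded to the positively charged N5, and N5 carries the negatively charged methylene carbon C7. The ylide stands on the left-hand side of each reaction beside an alkene whose double bond joins the terminal methylene carbon C4 to C6: `C1CC1[CH:6]=[CH2:4]` in the cyclopropyl member, `C[Se][CH:6]=[CH2:4]` in the methylseleno member. The right-hand side of each reaction is a five-membered ring of C1, N5, C7, C6 and C4 with no formal charges. Two bonds are new in both members: C1-C4 forms and C7-C6 forms. C4-C6 drops to a single bond, and the triple bond at C1 appears on the right-hand side as a double bond to N5. The one changed group is the substituent on C6: a cyclopropyl ring, attached through a ring carbon, in the cyclopropyl member, and a methylseleno group, attached through selenium, in the methylseleno member. This group stands directly on an atom whose bonds change: C6 is an alkene carbon on the left-hand side and a ring carbon bonded to C7 and C4 on the right-hand side.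

At neither level is a structure relaxed again: reactants and products stand as optimised at B3LYP-D3(BJ)/def2-SVP; lower means more negative or less positive, and a lower member is named only where the two differ by more than 1.0 kcal/mol; the four reaction energies are electronic energies, computed for the gas phase; right-hand side less left-hand side, taken between the separate, relaxed molecules of the two sides: that is either member's reaction energy. The cyclopropyl member has a reaction energy of -64.3 kcal/mol at B3LYP/def2-SVP, the methylseleno member one of -64.3 kcal/mol, one and the same value to the tenth: no lower member is named. At B3LYP-D3(BJ)/def2-SVP the reaction energy of the cyclopropyl member is -71.1 kcal/mol and that of the methylseleno member -72.5 kcal/mol; the methylseleno member's reaction energy is the lower of the two, by 1.4 kcal/mol. Subtracting the cyclopropyl member's reaction energy from the methylseleno member's gives the energy of a formal exchange: the methylseleno member's reaction forwards, the cyclopropyl member's backwards. As the level changes, the cyclopropyl member's reaction energy shifts by -6.8 kcal/mol, the methylseleno member's by -8.2 kcal/mol; the difference reads 0.0 kcal/mol at B3LYP/def2-SVP and -1.4 kcal/mol at B3LYP-D3(BJ)/def2-SVP and so changes by 1.4 kcal/mol. For 328 counted pairs from 315 reactions of the class, this change of level shifts a reaction energy by 7.4 kcal/mol and the difference within a pair by 0.7 kcal/mol, median sizes; in eight pairs out of ten the difference changes by at most 1.3 kcal/mol; a lower member can be named at B3LYP/def2-SVP in 192 pairs: at B3LYP-D3(BJ)/def2-SVP the same member is lower in 170, the other in 2, and the call is too close in 20; this pair was itself counted for the class. For one more pair from the class, estimate the difference at B3LYP-D3(BJ)/def2-SVP by the one at B3LYP/def2-SVP; eight times out of ten the two lie within 1.3 kcal/mol; in 170 of the 192 ranked pairs the lower member stays the same; single reaction energies are shifted at least twice as much, 7.4 kcal/mol against 0.7 kcal/mol in the median; the 1.3 kcal/mol reflects how the differences scatter, not how accurate either level is. This pair's own difference changes by 1.4 kcal/mol between the two settings, outside the rule's 1.3 kcal/mol; no ranking can be given at B3LYP/def2-SVP; at B3LYP-D3(BJ)/def2-SVP the methylseleno member is the lower.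

How often such an estimate holds was counted on some computed cases of the class; for further cases it may hold less often.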